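I look at the drawing: `c1c2c(ccc1C#N)OC([C@H]([C@H]2n1cc[n:1]cc1=O)O)(C)C.[CH2:4](C=C)[Br:5]>>[CH2:4](C=C)[n+:1]1cc(=O)n(cc1)[C@H]1c2c(OC([C@H]1O)(C)C)ccc(c2)C#N.[Br-:5]`. The forecaster thought that N1 would use its in-plane lone pair to attack C4 from the back. As drawn, the step is a substitution of halide by a pyridine-type ring nitrogen.

I read the structures next. N1 is a ring nitrogen, and the same ring carries a carbonyl group. C4 carries Br5 and stands next to the vinyl group. Two neutral reactants stand on the left. A cationic ring and bromide stand on the right. N1-C4 forms and C4-Br5 breaks.

Now the forecast. The forecaster reasoned that two neutral partners would become an ion pair. It reasoned that nothing would screen the growing charges. That should make the barrier much higher. It judged N1 to be a poor nucleophile. It thought the ring carbonyl would draw electron density away from N1. It expected the cationic ring to keep some amide-stabilised character. That might help a little. It expected the vinyl group to lower the barrier. Bromide should be a good leaving group. It assumed the hydroxyl and cyano groups would have little direct effect. It reasoned that both would lie far from N1. The forecaster weighed these effects and guessed one figure for the barrier. It reasoned that the unfavourable ion pair should make the transition state late. It expected C4-Br5 to be well stretched. Bromide should then carry much of the negative charge. It expected N1-C4 to be fairly short.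

Now I turn to the calculation. A neural network potential named OrbMol v2 yielded both geometries and energies. One convention covers the energies: counting starts at the partners' complex, in gas-phase free energy (Grimme's treatment of low modes, 298 K, 1 atm), unless noted.

How high is the climb? The computation finds a 36.7 kcal/mol barrier. The blind forecast of 25.0 kcal/mol for the barrier turned out 11.7 kcal/mol too low. The path began from one starting conformer.

Now the bonds. I begin with C4-Br5 at 1.96 Å at the reactant end. Beside it I set N1-C4 measuring 1.48 Å at the path's product end.

Next comes the saddle point. The calculation yields N1-C4 of length 1.85 Å in the transition structure. The guess of 2.05 Å for N1-C4 proved 0.20 Å too long.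

I check the shape around C4. I read N1-C4-Br5 at 168° at the saddle.

Two bond orders come next. Charges and Wiberg bond orders stem from GFN2-xTB. I note N1-C4 with a bond order of 0.50 in the transition state and C4-Br5 with a bond order of 0.31.

One length remains. The optimised structure shows C4-Br5 of length 2.61 Å at the transition state. The guess of 2.50 Å for C4-Br5 proved 0.11 Å too short. The potential imitates ωB97M-V in def2-TZVPD.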